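`C[SiH:1](C)[CH2:2][C:3](c1ccc(C=O)cc1)=[O:5]`

What happens to the atoms in this step, and how far does its barrier depend on the kind of calculation used?

Let us start with the bonds at stake: Si1-O5 has to be made and Si1-C2 has to be broken, in the reaction `C[SiH:1](C)[CH2:2][C:3](c1ccc(C=O)cc1)=[O:5]>>C[SiH:1](C)[O:5][C:3](c1ccc(C=O)cc1)=[CH2:2]`. As drawn, from left to right, this step is a 1,3-shift of a silyl group from carbon to oxygen.

Read the reactant from the silicon end. Si1 carries two methyl groups and one hydrogen, and its fourth bond goes to C2. C2 is a methylene carbon with two hydrogens, and it links Si1 to C3. C3 is the carbon of a ketone: it is doubly bonded to O5 and singly bonded to C2 and to a benzene ring. That six-membered ring carries an aldehyde group at the position para to C3. The molecule therefore holds two carbonyl groups, the ketone at C3 and the aldehyde on the ring, and the labels mark the ketone alone. The ring and the aldehyde group are drawn the same on both sides of the reaction. The four labelled atoms form an open chain, Si1, C2, C3, O5, with silicon at one end and oxygen at the other. Si1 takes its two methyl groups and its hydrogen along from C2 to O5. In the same step, C2-C3 rises to a double bond and C3-O5 drops to a single bond. The product is a silyl enol ether: O5 now bridges Si1 and C3, and C2 is a terminal methylene carbon doubly bonded to C3.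

The geometries come from B3LYP-D3(BJ)/def2-SVP; the barriers, electronic energies in the gas phase, count from the reactant at its lowest located minimum. +0.6 kcal/mol: by so much this step's barrier moves from B3LYP/def2-SVP, 32.4 kcal/mol, to B3LYP-D3(BJ)/def2-SVP, 33.0 kcal/mol. Of its class 83 steps are computed alike: for them that move has a median of +1.0 kcal/mol, and eight of ten lie between +0.1 kcal/mol and +1.7 kcal/mol: this step lies inside that span. For a next step of this class computed alike: add the class's median to the barrier at B3LYP/def2-SVP and allow for 0.9 kcal/mol: in eight of ten or more of these steps the sum lay that near the barrier at B3LYP-D3(BJ)/def2-SVP. This step's own sum, 33.4 kcal/mol, misses its barrier at B3LYP-D3(BJ)/def2-SVP by 0.4 kcal/mol: within the allowance; taken as it is, the barrier at B3LYP/def2-SVP misses that at B3LYP-D3(BJ)/def2-SVP by 0.6 kcal/mol; this step is one of the 83 steps counted.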